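Which bonds change between the two sides of this step as drawn, and what sits at the reacting atoms? In `CC(C)(C)[C-:1]([CH:5]=[CH2:2])[N+:6]#[C:7]C>>CC(C)(C)[C:1]1=[CH:5][CH2:2][C:7](C)=[N:6]1`, a tert-butyl group sits on C1 and a methyl group on C7, and C1 also carries the vinyl unit, made up of C5 and its methylene end C2. As drawn, from left to right, this step is a 1,5-electrocyclisation of a C-vinyl nitrile ylide. The reactant is an open chain: C1 bears the formal negative charge and is bonded to N6, which bears the formal positive charge, and N6 is joined to C7 by a triple bond. C5 carries one hydrogen and C2 carries two, and these two carbons share a double bond. The product is a five-membered ring of four carbon atoms and one nitrogen atom, drawn with no formal charge. Its new bond is C7-C2, which joins the methylene end of the vinyl unit to the carbon that bears the methyl group. No bond of the reactant is gone. C5-C2 drops to a single bond, and C1-C5 rises to a double bond. N6 and C7 share a double bond in the product. Electronic energies in the gas phase are used throughout; each reaction energy is taken between the reactant and the product, each at its lowest located minimum; the two levels differ in how the energy is computed, not in the structures: the geometries are those of B3LYP-D3(BJ)/def2-SVP. From B3LYP-D3(BJ)/def2-SVP to ωB97M-V/def2-TZVP this step's reaction energy goes from -45.0 kcal/mol to -53.7 kcal/mol; the shift is -8.7 kcal/mol. Among the 99 steps counted for this class, the shift has its median at -8.9 kcal/mol; -9.8 kcal/mol to -7.5 kcal/mol holds eight of ten; this step is among those counted and lies inside that span. Given a further step of the class, the estimate of the reaction energy at ωB97M-V/def2-TZVP is the value at B3LYP-D3(BJ)/def2-SVP less 8.9 kcal/mol, usually to within 1.4 kcal/mol, that span's farthest reach from its median; what the margin covers is the shift's spread among the counted steps, not the error of either level. This step by the rule: -45.0 kcal/mol less 8.9 kcal/mol comes to -53.9 kcal/mol, where ωB97M-V/def2-TZVP gives -53.7 kcal/mol; the difference, 0.2 kcal/mol, is inside the margin.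

How often such an estimate holds was counted on some computed cases of the class; for further cases it may hold less often.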